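`CC(C)(C(F)(F)F)[C:1]#[CH:4].C1CO[BH:5]O1>>CC(C)(C(F)(F)F)/[CH:1]=[CH:4]/[B:5]1OCCO1`

`CC(C)(c1ccco1)[C:1]#[CH:4].C1CO[BH:5]O1>>CC(C)(c1ccco1)/[CH:1]=[CH:4]/[B:5]1OCCO1`

Read from left to right, both reactions drawn here are of one class: each is a hydroboration of an alkyne by a free monomeric borane, boron and hydrogen adding to one side over four centres.

Only one group differs between the two structures: the trifluoromethyl member carries a trifluoromethyl group, three fluorines on one carbon, and the 2-furyl member carries a furan ring, five atoms of which four are carbon and one is oxygen, joined through the carbon beside the ring oxygen. In both members that group stands on a carbon that also holds two methyl groups and the alkyne, which gives this carbon four carbon neighbours. This carbon sits next to C1, and neither it nor the changed group has a bond that forms or breaks in the drawing. The alkyne is terminal: C4 is the end carbon with its hydrogen, and C1 is the inner carbon. The partner in both reactions is one borane, a five-membered ring of boron, two oxygens and two methylene carbons. Its boron, B5, carries one hydrogen, H5. Two bonds form, C4-B5 and C1-H5, and one breaks, B5-H5. C4-C1 is a triple bond in the alkyne and a double bond in the product. Each product is an alkenyl boronic ester: the boron ring sits on C4, the former H5 sits on C1, and the boron ring and the carbon with the two methyl groups are drawn trans across C4-C1.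

Both members' barriers are counted from the separated molecules; both kinds of energy are computed on one set of geometries, optimised at B3LYP-D3(BJ)/def2-SVP, with the harmonic frequencies from there; the barriers are given at B3LYP-D3(BJ)/def2-SVP, in the gas phase, all of them; at 1.0 kcal/mol or less a gap counts as too close to call; the free energies are for 298.15 K, each molecule taken as an ideal gas at 1 atm; at the saddle point the two molecules move as one: of two molecules' translation and rotation only one molecule's is left, and the free energy counts that loss where the electronic energy does not.

The trifluoromethyl member's barrier stands at 31.4 kcal/mol and the 2-furyl member's at 28.7 kcal/mol in electronic energy; between the two lies a gap of 2.7 kcal/mol, the 2-furyl member being the lower.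

For the trifluoromethyl member the barrier in free energy is 43.5 kcal/mol, for the 2-furyl member it is 41.3 kcal/mol; the 2-furyl member's is the lower by 2.2 kcal/mol.

The barriers move by +12.1 kcal/mol for the trifluoromethyl member and by +12.6 kcal/mol for the 2-furyl member between electronic energy and free energy; taken as the 2-furyl member's barrier less the trifluoromethyl member's, the gap is -2.7 kcal/mol in electronic energy and -2.2 kcal/mol in free energy, a move of 0.5 kcal/mol.

With 37 pairs of 43 reactions of this class counted, by size, the median move is 12.0 kcal/mol for a barrier and 0.6 kcal/mol for a gap, and eight gaps of ten move by 1.3 kcal/mol or less; counted over the 30 pairs whose gap is called in electronic energy: the same order in free energy in 30, the other order in none, too close to call in none; this pair is one of those counted.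

Where a further pair of the class comes in, the gap in electronic energy carries over to free energy as it is, within 1.3 kcal/mol in eight cases of ten; a single barrier is another matter: its median move, 12.0 kcal/mol, is at least twice the gap's, 0.6 kcal/mol; none of these numbers says how accurate the harmonic treatment is.

With 0.5 kcal/mol, the move of this pair's gap lies within the allowance of 1.3 kcal/mol; and the order stands: the lower barrier is the 2-furyl member's in electronic energy and in free energy.

How often such an estimate holds was counted on some computed cases of the class; for further cases it may hold less often.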